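`[CH3:4][OH:3].C/[CH:7]=[N:5]/c1ccc(OC(F)(F)F)cc1>>[CH2:4]=[O:3].C[CH2:7][NH:5]c1ccc(OC(F)(F)F)cc1`

`[CH3:4][OH:3].C/[CH:7]=[N:5]/c1ccc(F)cc1>>[CH2:4]=[O:3].C[CH2:7][NH:5]c1ccc(F)cc1`

One class holds both reactions shown: taken from left to right as drawn, either one is an uncatalysed transfer of two hydrogens from an alcohol to an imine.

Both reactions share one partner on each side: methanol on the left-hand side, with H4 on C4 and H3 on O3, and formaldehyde on the right-hand side. The other partner on the left-hand side, in the trifluoromethoxy member and the fluoro member alike, is an imine: C7 carries a methyl group and one hydrogen and is double-bonded to N5, and N5 carries a para-substituted benzene ring. On the right-hand side that partner is a secondary amine, in which N5 bears the ring, the former H3 and an ethyl group built on C7. Two bonds stand on the right-hand side that are absent from the left-hand side: H4-C7 and H3-N5. Two bonds are gone: H4-C4 and O3-H3. C4-O3 rises to a double bond, and C7-N5 drops to a single bond. The one group that differs between the two reactions is the ring substituent: a trifluoromethoxy group in the trifluoromethoxy member, a fluorine atom in the fluoro member. On each side of each reaction, this group stands on the ring carbon para to the carbon bonded to N5. It stands on no atom whose bonds change and next to none, with four ring carbons between it and N5.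

What is compared throughout is the electronic reaction energy at B3LYP-D3(BJ)/def2-SVP; one definition serves both members: right-hand side less left-hand side, taken between the separate, relaxed molecules of the two sides; lower means more negative or less positive, and a lower member is named only where the two differ by more than 1.0 kcal/mol; the structures of reactants and products were optimised once, in the gas phase, and both media use them.

For the reaction energy in the gas phase the calculation returns -4.4 kcal/mol for the trifluoromethoxy member and -3.1 kcal/mol for the fluoro member: the trifluoromethoxy member is lower in reaction energy by 1.3 kcal/mol.

In a conductor-like polarizable continuum model of toluene the trifluoromethoxy member shows a reaction energy of -4.2 kcal/mol, the fluoro member one of -2.9 kcal/mol; the two differ by 1.3 kcal/mol, with the trifluoromethoxy member the lower.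

The fluoro member's reaction energy less the trifluoromethoxy member's equals the energy of an exchange on paper, in which the fluoro member's reaction runs forwards and the trifluoromethoxy member's backwards.

From the gas phase to the conductor-like model of toluene, +0.2 kcal/mol is the shift of the trifluoromethoxy member's reaction energy and +0.2 kcal/mol that of the fluoro member's: the difference stays at +1.3 kcal/mol, the same to the tenth.

In this class, where 136 pairs of 126 reactions are counted, a pair's difference changes by a median of 0.3 kcal/mol, against 0.3 kcal/mol for a reaction energy alone, both as sizes; in eight pairs out of ten the change is 0.5 kcal/mol or less; a lower member is named in the gas phase in 93 pairs; in the conductor-like model of toluene that member stays lower in 93, gives way in none, and the call is too close in none; the pairs counted for the class include this pair.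

Looking ahead to the next pair of this class, no correction is applied: the difference in the gas phase is taken over in the conductor-like model of toluene, and eight times out of ten that misses by 0.5 kcal/mol or less; of the 93 ranked pairs the ranking survives in 93; for a single reaction energy the median shift, 0.3 kcal/mol, is not above the 0.3 kcal/mol by which a difference changes; whether the continuum model is right in itself, these counts do not say.

In this pair the difference is the same to the tenth at both settings, within the rule's 0.5 kcal/mol; the ranking is the same both times: the trifluoromethoxy member lies lower in the gas phase and in the conductor-like model of toluene.

How often such an estimate holds was counted on some computed cases of the class; for further cases it may hold less often.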